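`CO[C:2]1=[N:9][C@@H:5](C)[CH2:6]1`

The one bond that has to be broken is C6-C5, and no new bond between separate atoms has to be made. The other changes lie along the same chain of atoms: C6-C2 rises to a double bond, N9-C5 rises to a double bond, and C2-N9 drops to a single bond. The step as a whole is `CO[C:2]1=[N:9][C@@H:5](C)[CH2:6]1>>CO[C:2](/[N:9]=[CH:5]/C)=[CH2:6]`.

The reactant, `CO[C:2]1=[N:9][C@@H:5](C)[CH2:6]1`, is a four-membered ring with one nitrogen and three carbons. Read round the ring, its atoms are C2, N9, C5 and C6, and C6 closes back onto C2. C2 bears the methoxy group through its oxygen. N9 carries no substituent. C5 bears a methyl group and one hydrogen and is the stereocentre of the molecule, while C6 is a methylene carbon with two hydrogens. Of the two carbons at the breaking bond, then, one holds a methyl group and the other holds hydrogens alone, and the methoxy group stands on the ring carbon joined to C6.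

The product, `[CH2:6]=[C:2](/[N:9]=[CH:5]/C)OC`, is an open chain with the same atoms as the reactant, and no hydrogen changes its place. Its four reacting atoms run in the order C6, C2, N9, C5, with nitrogen inside the chain and a double bond at each end of it. The drawn structures fix these two ends of the step and leave open what happens between them. C6 is now a terminal methylene group. The methoxy group remains on C2, an inner carbon of the chain. The methyl group remains on C5, which keeps its hydrogen and is a stereocentre no longer.

This reaction's class has a card, which rests on 41 reactions of our own computing; each is, as drawn, a four-electron ring opening of a 1-azetine, and has a path that joins its two ends; all of them start from a 2-methoxy-1-azetine with a group at position 4. A barrier counts from the minimum at the reactant end of the path; all energies are electronic, at ωB97M-V/def2-TZVP//B3LYP-D3(BJ)/def2-SVP in the gas phase. From 27.7 kcal/mol to 38.9 kcal/mol run the middle eight tenths of the card's barriers; the median of all is 34.8 kcal/mol. How far such an estimate carries, the members show: left out in turn and given the median of the others, they are missed by 2.9 kcal/mol on the mean; for 54% of them the estimate lies within two kcal/mol. Left out in its turn, this reaction is given 34.8 kcal/mol. Its calculated barrier is 37.8 kcal/mol. That lies inside the span of the card's middle eight tenths. The estimate missed by 3.0 kcal/mol, too low; that is about as large as the card's mean error of 2.9 kcal/mol. At the saddle point, C6-C5: between 2.12 Å and 2.17 Å in eight of ten of the card's reactions, 2.16 Å by the card's estimate, 2.17 Å in the calculation. The saddle point is central, judged by how far the bond changes have come.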